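`C[Si](C)(C)C[N:1]=[N+:2]=[N-:3].CO[CH:7]=[CH2:4]`

Five atoms, N1, N2 and N3 of the azide and C4 and C7 of the alkene, make up the ring in which the bonds change in `C[Si](C)(C)C[N:1]=[N+:2]=[N-:3].CO[CH:7]=[CH2:4]>>CO[C@@H:7]1[N:3]=[N:2][N:1](C[Si](C)(C)C)[CH2:4]1`. N1 carries the trimethylsilylmethyl group, N3 is the terminal nitrogen, C7 carries the methoxy group and C4 is the methylene end. Two new bonds close the ring, N1-C4 and N3-C7. C4-C7 drops to a single bond, and N1-N2 drops to a single bond. The step drawn here, read from left to right, is a 1,3-dipolar cycloaddition of an azide to an alkene. One saddle point lies between the two ends of this step: how high is it, and from which starting point is that height counted? How far does the number move when the same structures are taken to another level of theory?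

Here the level is ωB97M-V/def2-TZVP//B3LYP-D3(BJ)/def2-SVP in the gas phase, energies are told in electronic energy and a barrier is measured from the separated molecules, save where something else is named. The calculation assigns the step a barrier of 22.9 kcal/mol at ωB97M-V/def2-TZVP//B3LYP-D3(BJ)/def2-SVP in the gas phase, in electronic energy, above the separated molecules. The two partners also form a complex, and this minimum at the reactant end of the path is a starting point of its own. The same saddle point then carries a barrier of 25.2 kcal/mol at ωB97M-V/def2-TZVP//B3LYP-D3(BJ)/def2-SVP in the gas phase, in electronic energy, above the complex of the two partners. How far apart do the two zeros lie at the level that supplied the geometries? Counted from the complex of the two partners the barrier in electronic energy at B3LYP-D3(BJ)/def2-SVP in the gas phase is 4.9 kcal/mol higher than counted from the separated molecules. Keep basis-set superposition in mind: with a double-zeta basis, partners that sit close use each other's basis functions, so the complex and the saddle point both come out a few kcal/mol too low relative to the separated molecules.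

The next question is the level of theory. Five levels can be set side by side on one set of structures. Keeping the structures of the saddle point and of the minima on both sides as B3LYP-D3(BJ)/def2-SVP gave them, the barrier in electronic energy above the separated molecules in the gas phase is 15.6 kcal/mol at B3LYP-D3(BJ)/def2-SVP, 22.1 kcal/mol at B3LYP/6-31G(d), 15.9 kcal/mol at PBE0-D3(BJ)/def2-SVP, 20.3 kcal/mol at ωB97X-D/def2-SVP and 22.9 kcal/mol at ωB97M-V/def2-TZVP. Three of these can be read directly against the level that supplied the geometries. To begin, from B3LYP-D3(BJ)/def2-SVP to B3LYP/6-31G(d)//B3LYP-D3(BJ)/def2-SVP the barrier, counted from the separated molecules, rises by 6.5 kcal/mol; both barriers are in electronic energy in the gas phase. Next, from B3LYP-D3(BJ)/def2-SVP to PBE0-D3(BJ)/def2-SVP//B3LYP-D3(BJ)/def2-SVP the barrier, counted from the separated molecules, moves by 0.3 kcal/mol: the two values count as about the same; both barriers are in electronic energy in the gas phase. Finally, from B3LYP-D3(BJ)/def2-SVP to ωB97X-D/def2-SVP//B3LYP-D3(BJ)/def2-SVP the barrier, counted from the separated molecules, rises by 4.7 kcal/mol; both barriers are in electronic energy in the gas phase.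

The path ends in the five-membered ring `CO[C@H:7]1[CH2:4][N:1](C[Si](C)(C)C)[N:2]=[N:3]1`, which carries the methoxy group on C7 and the trimethylsilylmethyl group on N1. The step has a -21.9 kcal/mol reaction energy at B3LYP-D3(BJ)/def2-SVP in the gas phase, in electronic energy, between the minima at the two ends of the path. The calculation finds a -26.4 kcal/mol reaction energy at ωB97M-V/def2-TZVP//B3LYP-D3(BJ)/def2-SVP in the gas phase, in electronic energy, between the minima at the two ends of the path.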